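Which bonds change when this tetrazole gives up dinitrogen, and what barrier does the step carry? In `C[n:8]1[n:3][n:1][c:4](-c2ccc(-c3ccccn3)o2)[n:5]1>>C[N-:8][N+:5]#[C:4]c1ccc(-c2ccccn2)o1.[N:3]#[N:1]`, a methyl group stands on N8 and a furan ring on C4. The step drawn here, read from left to right, is a loss of dinitrogen from a 2-substituted tetrazole to a nitrile imine. The tetrazole is a five-membered ring of four nitrogens and one carbon, and its atoms run N8, N3, N1, C4, N5 round the ring, with N5 closing back onto N8. N3, N1 and N5 carry no substituent. The furan is a five-membered ring with one oxygen: one of the two carbons next to that oxygen is the carbon joined to C4, and the other carries a pyridine ring, attached through the carbon beside the pyridine nitrogen. Two ring bonds break in the step: C4-N1 and N8-N3. These two breaks take the adjacent pair N3 and N1 out of the ring, and that pair leaves as dinitrogen, `[N:3]#[N:1]`, where N3-N1 is drawn as a triple bond. The other product, `C[N-:8][N+:5]#[C:4]c1ccc(-c2ccccn2)o1`, is an open chain running from the methyl group through N8 and N5 to C4 and on to the furan. C4-N5 is drawn there as a triple bond. In that chain N5 bears a formal positive charge and N8 a formal negative charge. As its zero a barrier has the reactant at its lowest located minimum; the barriers told here are electronic energies, all at B3LYP-D3(BJ)/def2-SVP; no structure was relaxed in a solvent model: each such model acts on the gas-phase geometries as they are. For this step a barrier of 43.5 kcal/mol in the gas phase stands beside one of 47.1 kcal/mol in a conductor-like polarizable continuum model of acetonitrile; the shift with the change of medium is +3.6 kcal/mol. In the class as counted, 274 steps, this change of medium moves the barrier by +3.0 kcal/mol in the median; +1.0 kcal/mol to +3.6 kcal/mol covers eight of ten steps; this step is one of the counted; it lies at the upper edge of that span. If a further step of this class is in question, the class's rule gives that step's barrier in the conductor-like model of acetonitrile as the one in the gas phase plus 3.0 kcal/mol, the margin being 2.0 kcal/mol, the farthest that the span runs from its median; the margin is as wide as the shift scatters in the class and says nothing of a model's accuracy; the margin of this class is larger than half of its median shift (2.0 kcal/mol against 3.0 kcal/mol): in eight of ten counted steps the barrier shifts the same way, by +1.0 kcal/mol at one end and +3.6 kcal/mol at the other. Worked through for this step, 43.5 kcal/mol plus 3.0 kcal/mol equals 46.5 kcal/mol, while the conductor-like model of acetonitrile gives 47.1 kcal/mol, a distance of 0.6 kcal/mol, inside the margin; had nothing been added, 3.6 kcal/mol would lie between the two.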